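Here is what the forecaster saw, and what you see now: `C1CN(CCN(CCC)[C@H]2CCc3c(C2)cccc3O)CCN1c1ccc(cc1)-[c:4]1ccc([c:8]([cH:5]1)O)O.[CH3:7]>>C(CN([C@H]1CCc2c(cccc2O)C1)CCC)N1CCN(c2ccc([C:4]3C=CC(O)=[C:8]([C@H:5]3[CH3:7])O)cc2)CC1`. The forecaster thought at once that the methyl carbon would bond to C5 and turn that carbon tetrahedral. What happens here is an attack of a small carbon radical at a ring carbon of a six-membered aromatic ring.

Read the drawing with care. C5 is a ring carbon with one hydrogen, set between C4 and C8. C4 carries a phenyl ring, and C8 carries a hydroxyl group. In the drawn product C5-C7 is a new bond, C4-C5 and C8-C5 have each dropped to a single bond, and C4 bears the unpaired electron.

How high should the barrier be? The forecaster reasoned that the new bond would more than repay what the ring would give up. It reasoned that the spin would spread over C4 and the other ring positions ortho and para to C5. The forecaster expected the phenyl ring on C4 to share that spin and lower the barrier somewhat. Its amino donor should add further help. The forecaster thought that twisting between the two rings would limit this help at an early transition state. The hydroxyl groups should make the ring electron-rich. The forecaster judged that effect small, since a methyl radical was thought to be close to neutral in polarity. The forecaster argued that long-range attraction between the radical and this large molecule would pull the barrier down as well. And the forming bond? The forecaster pictured an early transition state with C5-C7 long.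

Now turn to the calculation: values are gas-phase electronic energy, counted from the separate molecules. The energies and coordinates rest on OrbMol v2 (a neural network potential).

How high is the climb, then? The calculation arrives at a barrier that comes to 7.7 kcal/mol. The blind guess of 6.0 kcal/mol for the barrier ended up 1.7 kcal/mol too low. And the overall balance? You get a reaction energy that comes to -15.4 kcal/mol between the isolated, relaxed molecules of the two sides. One initial conformer underlies the barrier.

What do the ring bonds at C5 look like? You find a C4-C5 separation of 1.40 Å at the path's reactant end, C4-C5 at 1.42 Å at the saddle and C4-C5 at 1.51 Å in the path's last minimum. The other ring bond shows C8-C5 at 1.38 Å at the start of the path, C8-C5 at 1.41 Å at the transition state and C8-C5 at 1.49 Å at the end of the path. Now the new bond, where you find C5-C7 at 1.55 Å at the end of the path and C5-C7 at 2.14 Å in the transition state. The guess of 2.30 Å for C5-C7 was 0.16 Å too long. The potential mimics ωB97M-V in def2-TZVPD. The energy of the separated reactants was raised by four tenths of a kcal/mol, a shift fitted to DFT on like steps.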